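`C[C:6](C)=[CH2:7].C[CH2:5][N:3]1C[C:4]1=O`

Nitrogen N3 in `C[CH2:5][N:3]1C[C:4]1=O` carries an ethyl group, whose methylene carbon C5 bears H5 and a methyl group. N3 also sits in a three-membered ring, where its neighbour C4 is the carbonyl carbon. In the alkene `[CH2:7]=[C:6](C)C`, C6 carries two methyl groups and C7 is the methylene end of the double bond. The reaction as drawn is `C[C:6](C)=[CH2:7].C[CH2:5][N:3]1C[C:4]1=O>>C[C:6](C)([CH3:7])[N:3]1C[C:4](=O)[CH:5]1C`. C5-C4, C7-H5 and C6-N3 form; C5-H5 and N3-C4 break, and C6-C7 drops to a single bond. The ring of `C[CH:5]1[C:4](=O)C[N:3]1[C:6](C)(C)[CH3:7]` has four atoms: N3, C4, C5 and a methylene carbon.

From these structures the forecaster reasoned that the hydrogen transfer should move first, because nothing else could happen until charge was set up. C5-H5 was expected to stretch clearly before C7-H5 gained substantial character, since the hydrogen would be leaving a saturated carbon for a soft alkene terminus. The forming of C5-C4 and the cleavage of N3-C4 should come after the transition state, which would give two stages through one saddle. With the hydrogen in transit and the heavy-atom changes still ahead, the transition state should be central. The forecaster judged the barrier from the amount of bonding that would have to reorganise at once.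

Along the path from the reactant end, two conventions apply. The level is B3LYP-D3(BJ)/def2-SVP in the gas phase and the energies are given in electronic energy, unless something else is named; a barrier is counted from the complex of the two partners. Bond orders are Wiberg bond orders in the IAO basis. The atoms to watch are C5, H5 and C7. At 1% of the stretch of the path in which the bonds change the electronic energy at B3LYP-D3(BJ)/def2-SVP in the gas phase is 25.0 kcal/mol above the complex of the two partners, with C5-C4 at 2.46 Å (bond order 0.01), C7-H5 at 1.94 Å (0.06), C6-N3 at 2.25 Å (0.09), C5-H5 at 1.10 Å (0.88), N3-C4 at 1.34 Å (1.12).

Where does the transition state lie? The transition state lies at 25% of the stretch of the path in which the bonds change. The transition state carries a barrier in electronic energy above the complex of the two partners at B3LYP-D3(BJ)/def2-SVP in the gas phase that comes to 58.6 kcal/mol. The same geometry also carries a barrier in electronic energy above the complex of the two partners at ωB97M-V/def2-TZVP//B3LYP-D3(BJ)/def2-SVP in the gas phase that comes to 65.4 kcal/mol. The blind forecast of 50.0 kcal/mol for the barrier in electronic energy above the complex of the two partners at B3LYP-D3(BJ)/def2-SVP in the gas phase came out 8.6 kcal/mol too low. As for the position, the blind forecast that the transition state would be central holds: judged by how far the bond changes have come, the transition state is central.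

Do the bonds change together or one after the other? Along the path C5-H5 changes before C5-C4, and along the path C6-N3 changes before N3-C4. Now the two bonds to H5. C5-H5 reaches half of its change at 16% of the stretch of the path in which the bonds change, and C7-H5 reaches half of its change at 16% of that stretch. The blind forecast that C5-H5 would change before C7-H5 along the path does not hold: along the path C5-H5 and C7-H5 change together. The bonds among heavy atoms are C6-N3, C5-C4 and N3-C4. C6-N3 reaches half of its change at 27% of the stretch of the path in which the bonds change, C5-C4 reaches half of its change at 56% of that stretch, and N3-C4 reaches half of its change at 63% of that stretch. The blind forecast that the path would run in two stages does not hold: along the path the bonds change in one stage.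

The bonds to read now are C5-C4 and N3-C4. At 99% of the stretch of the path in which the bonds change the electronic energy at B3LYP-D3(BJ)/def2-SVP in the gas phase is 6.9 kcal/mol above the complex of the two partners, with C5-C4 at 1.61 Å (bond order 0.88), C7-H5 at 1.10 Å (0.96), C6-N3 at 1.45 Å (0.96), C5-H5 at 2.57 Å (0.00), N3-C4 at 1.83 Å (0.24). At 99% of that stretch the path is not yet at its end: the energy there lies 33.2 kcal/mol above the minimum at the product end of the path. The step comes with a -26.3 kcal/mol reaction energy in electronic energy between the minima at the two ends of the path at B3LYP-D3(BJ)/def2-SVP in the gas phase.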